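`CC(=O)[C:1]([CH:7]=[CH2:9])=[CH2:8].c1coc(C[CH:5]=[O:2])c1`

Read as drawn, the two reactions share the aldehyde `[O:2]=[CH:5]Cc1ccco1`, whose carbonyl carbon C5 carries a furylmethyl group. In the acetyl member the diene bears an acetyl group on C1: `CC(=O)[C:1]([CH:7]=[CH2:9])=[CH2:8].c1coc(C[CH:5]=[O:2])c1>>CC(=O)[C:1]1=[CH:7][CH2:9][C@H:5](Cc2ccco2)[O:2][CH2:8]1`. In the bromo member the same position bears a bromine atom: `Br[C:1]([CH:7]=[CH2:9])=[CH2:8].c1coc(C[CH:5]=[O:2])c1>>Br[C:1]1=[CH:7][CH2:9][C@@H:5](Cc2ccco2)[O:2][CH2:8]1`. In both, C9-C5 forms and C8-O2 forms, and a ring closes. C1 is not one of the atoms that takes up a new bond. It stands directly next to C8, and its other ring neighbour is C7. In the drawn product C7-C1 rises to a double bond, C1-C8 and C9-C7 drop to single bonds, and C5-O2 drops to a single bond.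

The forecaster reasoned that C5 would be the electrophilic end and that the reaction should go best with a diene able to donate into the carbonyl. It expected the acetyl group to pull density out of the diene by conjugation and to make it a poorer donor toward C5. It also expected the acetyl oxygen near the forming C8-O2 bond to repel O2. The forecaster reasoned that bromine would withdraw only inductively and return some density through its lone pairs. The forecaster concluded that the bromo member would have the lower barrier. It reasoned that the gap should be limited, since both groups would only perturb an otherwise identical diene.

Unless something else is named, barriers are counted from the separated molecules and given in electronic energy, in the gas phase, at ωB97M-V/def2-TZVP//B3LYP-D3(BJ)/def2-SVP. The blind forecast that the bromo member would have the lower barrier does not hold: the barrier in electronic energy above the separated molecules at ωB97M-V/def2-TZVP//B3LYP-D3(BJ)/def2-SVP in the gas phase for the acetyl member, 17.4 kcal/mol, is lower than that for the bromo member, 23.6 kcal/mol. On the size of the gap, the blind forecast of 2.5 kcal/mol for the gap by which the bromo member would lie below the other, both barriers taken in electronic energy above the separated molecules at ωB97M-V/def2-TZVP//B3LYP-D3(BJ)/def2-SVP in the gas phase, came out 8.7 kcal/mol too large. In the calculation, the barrier in electronic energy above the separated molecules at ωB97M-V/def2-TZVP//B3LYP-D3(BJ)/def2-SVP in the gas phase of the acetyl member lies 6.2 kcal/mol below that of the bromo member.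

Each member's transition state has the reacting atoms in a ring of six atoms, in an endo arrangement. The varied group stands on C1, next to C8. The bond to ask about next is C8-O2, and then comes C9-C5. Bond orders are Wiberg bond orders in the IAO basis, at B3LYP-D3(BJ)/def2-SVP. Across the pair, the two members are about the same in the C8-O2 distance, the share of its change in bond order that C9-C5 has made and the share of its change in bond order that C8-O2 has made, all at the transition state. The acetyl member shows 2.07 Å for C9-C5 and 2.00 Å for C8-O2 at the transition state of the acetyl member. The bromo member has 2.04 Å for C9-C5 and 2.01 Å for C8-O2 at the transition state of the bromo member. As for the position on the path, the transition state is central in both members.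

Where the step ends is the next question, and here the reaction energy in electronic energy between the separate, relaxed molecules of the two sides at ωB97M-V/def2-TZVP//B3LYP-D3(BJ)/def2-SVP in the gas phase for the bromo member, -30.7 kcal/mol, is higher than that for the acetyl member, -33.2 kcal/mol. A second pair of barriers remains, and the barrier in electronic energy above the separated molecules at B3LYP-D3(BJ)/def2-SVP in the gas phase for the bromo member, 18.5 kcal/mol, is higher than that for the acetyl member, 11.4 kcal/mol.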